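`COc1ccc(-c2cc[n:1]cc2)cc1.[CH2:2]1[O:3][O:7]1`

N1 is the ring nitrogen of a pyridine. Both ring carbons beside it carry only hydrogen, and the ring carbon opposite it bears a para-methoxyphenyl group. O3 and O7 share a three-membered ring with C2, a methylene carbon with two hydrogens and no other substituent. The reaction as drawn is `COc1ccc(-c2cc[n:1]cc2)cc1.[CH2:2]1[O:3][O:7]1>>COc1ccc(-c2cc[n+:1]([O-:3])cc2)cc1.[CH2:2]=[O:7]`. As drawn, from left to right, this step is an oxidation of a pyridine at nitrogen to its N-oxide by a dioxirane. N1-O3 forms, O3-O7 breaks and O3-C2 breaks, while O7-C2 rises to a double bond.

The forecaster pictured N1 attacking O3 along the line of the O3-O7 bond. It reasoned that the para-methoxyphenyl group would raise the nucleophilicity of N1. The forecaster judged the parent dioxirane to be a reactive oxidant. Both factors should ease the oxygen transfer. The forecaster expected the new carbonyl bond and the nitrogen-oxygen bond to repay the cost of releasing the oxygen.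

The barrier comes first. For what follows, here the level is ωB97M-V/def2-TZVP//B3LYP-D3(BJ)/def2-SVP in the gas phase, energies are told in electronic energy and a barrier is measured from the separated molecules, save where something else is named. The calculation finds a 19.7 kcal/mol barrier in electronic energy above the separated molecules at ωB97M-V/def2-TZVP//B3LYP-D3(BJ)/def2-SVP in the gas phase. The blind forecast of 11.0 kcal/mol for the barrier in electronic energy above the separated molecules at ωB97M-V/def2-TZVP//B3LYP-D3(BJ)/def2-SVP in the gas phase turned out 8.7 kcal/mol too low.

That number is one of several for the same saddle point. Zero-point energy is the next term, and it brings a 19.7 kcal/mol barrier in electronic energy with zero-point energy above the separated molecules at ωB97M-V/def2-TZVP//B3LYP-D3(BJ)/def2-SVP in the gas phase. The enthalpy of activation is the enthalpy of the saddle point minus that of the starting molecules, which adds zero-point and thermal energy to the electronic energy. This kind of energy yields a 19.7 kcal/mol barrier in enthalpy above the separated molecules at ωB97M-V/def2-TZVP//B3LYP-D3(BJ)/def2-SVP in the gas phase. Free energy comes next, with a 29.9 kcal/mol barrier in free energy (harmonic, 1 atm) above the separated molecules at ωB97M-V/def2-TZVP//B3LYP-D3(BJ)/def2-SVP in the gas phase. The Grimme treatment of the low modes gives a 31.2 kcal/mol barrier in free energy (low modes after Grimme, 1 atm) above the separated molecules at ωB97M-V/def2-TZVP//B3LYP-D3(BJ)/def2-SVP in the gas phase. A change of standard state leaves a 29.3 kcal/mol barrier in free energy (low modes after Grimme, 1 M) above the separated molecules at ωB97M-V/def2-TZVP//B3LYP-D3(BJ)/def2-SVP in the gas phase. Harmonic modes at that standard state come to a 28.0 kcal/mol barrier in free energy (harmonic, 1 M) above the separated molecules at ωB97M-V/def2-TZVP//B3LYP-D3(BJ)/def2-SVP in the gas phase.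

The zero of the count can move as well. The complex of the two partners, at the reactant end of the path, offers a second starting point. From it the computed climb is a 24.4 kcal/mol barrier in electronic energy above the complex of the two partners at ωB97M-V/def2-TZVP//B3LYP-D3(BJ)/def2-SVP in the gas phase. The free-energy counterpart from that complex is a 24.7 kcal/mol barrier in free energy (low modes after Grimme, 1 M) above the complex of the two partners at ωB97M-V/def2-TZVP//B3LYP-D3(BJ)/def2-SVP in the gas phase. The gap between the two zeros has its own number. Counted from the complex of the two partners the barrier in electronic energy at B3LYP-D3(BJ)/def2-SVP in the gas phase is 6.7 kcal/mol higher than counted from the separated molecules. The depth of the complex is no sharp number here: in a double-zeta basis close partners borrow each other's basis functions, and that lowers both the complex and the transition state by a few kcal/mol against the separated molecules.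

The step ends at formaldehyde and the N-oxide. The separated products give a reaction energy of -27.1 kcal/mol in electronic energy between the separate, relaxed molecules of the two sides at ωB97M-V/def2-TZVP//B3LYP-D3(BJ)/def2-SVP in the gas phase. The blind forecast of -48.0 kcal/mol for the reaction energy in electronic energy between the separate, relaxed molecules of the two sides at ωB97M-V/def2-TZVP//B3LYP-D3(BJ)/def2-SVP in the gas phase turned out 20.9 kcal/mol too low. The path itself ends with a reaction energy of -30.0 kcal/mol in electronic energy between the minima at the two ends of the path at ωB97M-V/def2-TZVP//B3LYP-D3(BJ)/def2-SVP in the gas phase. The geometry level reports a reaction energy of -37.0 kcal/mol in electronic energy between the minima at the two ends of the path at B3LYP-D3(BJ)/def2-SVP in the gas phase.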